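What did the forecaster have in front of it? The drawn structures, the bonds that change, the level and the medium. No number from any calculation. I start from the same place.

The reactant is `C[CH2:2][C:9](=O)[NH:3][CH:1]=O`. I read it atom by atom. C2 is the methylene carbon of the ethyl group. It is bonded to the carbonyl carbon C9. C9 is bonded to N3, which carries one hydrogen. N3 is bonded to the formyl carbon C1. The products are `C[CH2:2][CH:1]=O` and `O=[C:9]=[NH:3]`. So I know what has to happen. C2-C1 forms. C2-C9 breaks. N3-C1 breaks. The four atoms C2, C9, N3 and C1 close a loop, and the ethyl group moves across it.

Now the forecast. The forecaster pictured a single four-centre shift of a saturated carbon from one carbonyl carbon to the other. It reasoned that a plain primary alkyl carbon has no lone pair and no pi system to support two partial bonds. The forecaster thought the two carbonyl groups could spread some charge, and it thought the nitrogen lone pair would help push the formyl carbon out. It expected the poor overlap at the migrating carbon to outweigh that help, so the barrier should be very costly for a thermal rearrangement. For the geometry, the forecaster pictured C2 roughly midway between its old and new partner. Both carbon-carbon distances should then be stretched by like amounts, with the forming one expected to be somewhat the longer. A transition state of that kind would be central.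

That is the forecast. I turn to the calculation and begin with geometry.

I take the reactant values as my reference: C2-C9 at 1.52 Å at the reactant end of the path and N3-C1 at 1.38 Å. The reacting atoms form a ring of four atoms at the saddle point. The optimised saddle point has C2-C1 at 1.89 Å at the transition state. On this new bond, the forecast of 2.05 Å for C2-C1 is 0.16 Å longer than the calculated value. Next the old carbon-carbon bond. I find C2-C9 at 2.18 Å. The forecast of 2.00 Å for C2-C9 is 0.18 Å shorter than the calculated value. Setting the two side by side, C2-C1 at the transition state, 1.89 Å, is shorter than C2-C9, 2.18 Å. The guess that the forming bond would be the longer one does not hold. The third bond of the loop shows N3-C1 at 1.63 Å at the transition state.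

The saddle point carries a single imaginary frequency of 701i cm-1. What moves in that mode? Of the stretching of the three forming and breaking bonds in the imaginary mode, C2-C1 makes up 43%. Of the stretching of the three forming and breaking bonds in the imaginary mode, C2-C9 makes up 38%. Of the stretching of the three forming and breaking bonds in the imaginary mode, N3-C1 makes up 19%.

Now the energy. One convention before it: what follows is electronic energy at ωB97M-V/def2-TZVP on geometries from B3LYP-D3(BJ)/def2-SVP in the gas phase wherever nothing else is named, with each barrier counted from the minimum at the reactant end of the path. I check the spread of methods. One functional gives a barrier of 88.1 kcal/mol in electronic energy above the minimum at the reactant end of the path at B3LYP-D3(BJ)/def2-SVP in the gas phase. A second gives a barrier of 89.5 kcal/mol in electronic energy above the minimum at the reactant end of the path at M06-2X/def2-TZVP//B3LYP-D3(BJ)/def2-SVP in the gas phase. The reference value is a barrier of 89.4 kcal/mol in electronic energy above the minimum at the reactant end of the path at ωB97M-V/def2-TZVP//B3LYP-D3(BJ)/def2-SVP in the gas phase. The blind forecast of 66.0 kcal/mol for the barrier in electronic energy above the minimum at the reactant end of the path at ωB97M-V/def2-TZVP//B3LYP-D3(BJ)/def2-SVP in the gas phase lies 23.4 kcal/mol under the calculated value. The other end of the path comes with a 17.0 kcal/mol reaction energy in electronic energy between the minima at the two ends of the path at ωB97M-V/def2-TZVP//B3LYP-D3(BJ)/def2-SVP in the gas phase.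

How far has each bond come at the top? A word on definitions: the charges are IAO charges and the bond orders are of Wiberg's kind, in the IAO basis, at B3LYP-D3(BJ)/def2-SVP. The bond orders show that C2-C1 has covered 54% of the way to its product bond order at the transition state. For the old carbon-carbon bond, C2-C9 has covered 74% of the way to its product bond order. For the bond to nitrogen, N3-C1 has covered 44% of the way to its product bond order. Between the two breaking bonds, at the transition state, N3-C1 is less advanced than C2-C9. The remaining side of the ring has a bond order of 1.52 for N3-C9 at the transition state. On average the three forming and breaking bonds stand at 57% of their change in bond order. As to the course of the path, the path runs in one stage. That leaves the position of the saddle point: the blind forecast that the transition state would be central holds: this is a central transition state.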